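`NC(=O)[C:5]([CH2:6][O:4][CH:9]=[CH2:7])=[CH2:2]`

A: C7-C2 has to form and O4-C6 has to break in `NC(=O)[C:5]([CH2:6][O:4][CH:9]=[CH2:7])=[CH2:2]>>NC(=O)[C:5](=[CH2:6])[CH2:2][CH2:7][CH:9]=[O:4]`.

B: Where do those atoms sit in the reactant?

A: In `NC(=O)[C:5]([CH2:6][O:4][CH:9]=[CH2:7])=[CH2:2]`, O4 links C6 to C9. C6 is a methylene carbon on C5. C5 carries the amide group and a double bond to the methylene end C2, and C9 carries a double bond to the methylene end C7.

B: So the two carbons that have to join are the two alkene ends?

A: Yes. Read along the chain as drawn: C2, C5, C6, O4, C9, C7. That is six atoms, with a carbon-carbon double bond at each end and the bond to be broken in the middle.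

B: What becomes of those double bonds?

A: C5-C2 drops to a single bond and C6-C5 rises to a double bond. On the other side, C7-C9 drops to a single bond and C9-O4 rises to a double bond.

B: So C2 and C6 trade roles?

A: They do. C6 starts bonded to O4 and ends as the methylene end of an alkene, while C2 starts as a methylene end and ends as a chain carbon bonded to C7.

B: And the product as drawn?

A: In `NC(=O)[C:5](=[CH2:6])[CH2:2][CH2:7][CH:9]=[O:4]`, C5 still bears the amide group, now with C6 as its methylene end. The new bond C7-C2 joins the two former alkene ends, and C9 is now an aldehyde carbon bonded to O4.

B: Does the amide group take part in any of this?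

A: As drawn, none of its bonds changes; it stays a substituent on C5 in both structures.

B: What does the saddle point look like?

A: There the reacting atoms C2, C5, C6, O4, C9 and C7 form a ring of six atoms, in a chair.

B: How high does that saddle point lie?

A: Energies are electronic, at B3LYP-D3(BJ)/def2-SVP; the barrier is counted from the minimum at the reactant end of the path; each number in a solvent rests on single points at the gas-phase geometries and is set against the gas phase; 0.5 kcal/mol or less counts as about the same.

A: The calculation gives this step a barrier of 25.7 kcal/mol in the gas phase.

B: The conductor-like model lowers the barrier by 0.5 kcal/mol in acetonitrile and lowers it by 0.3 kcal/mol in toluene: both count as about the same as in the gas phase.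

A: SMD lowers the barrier by 0.9 kcal/mol in acetonitrile and lowers it by 0.9 kcal/mol in toluene.

B: The two continuum models part most for toluene: SMD gives a barrier 0.6 kcal/mol lower than the conductor-like model.

A: Charges are IAO charges.

B: The labelled atoms are the chain C2, C5, C6, O4, C9 and C7 as drawn: C7-C2 forms, O4-C6 breaks, C9-O4 rises to a double bond, C6-C5 rises to a double bond, C7-C9 drops to a single bond and C5-C2 drops to a single bond.

A: At the transition state the labelled atoms bear 0.15 e more charge, signs aside, than at the reactant end of the path.

A: In every 100 steps computed alike whose labelled atoms bear over 0.10 e more charge, signs aside, at the transition state, acetonitrile in the conductor-like model lowers the barrier in 64, raises it in 16 and leaves it about the same in 20: this step belongs to the 20 with about the same barrier; in SMD acetonitrile lowers this step's barrier.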